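`Clc1ccc([C:5]([CH:4]=[C:6]=[O:10])=[O:8])cc1.CO[C:3]#[CH:1]`

The bonds that have to be made are O8-C3 and C6-C1, and both can be read off the reaction as drawn: `Clc1ccc([C:5]([CH:4]=[C:6]=[O:10])=[O:8])cc1.CO[C:3]#[CH:1]>>CO[c:3]1[o:8][c:5](-c2ccc(Cl)cc2)[cH:4][c:6](=[O:10])[cH:1]1`. Two molecules enter, the ketene `Clc1ccc([C:5]([CH:4]=[C:6]=[O:10])=[O:8])cc1` and the alkyne `CO[C:3]#[CH:1]`, and one leaves, `CO[c:3]1[o:8][c:5](-c2ccc(Cl)cc2)[cH:4][c:6](=[O:10])[cH:1]1`. The step drawn here, read from left to right, is a [4+2] cycloaddition of an alpha-oxoketene with an alkyne to a 4H-pyran-4-one.

Two bonds form, and no bond breaks outright. Everything else in this step is a change of order among bonds already present, so the account starts with what each atom carries as drawn. In the ketene, C6 is the central atom of the chain C4, C6, O10, with a double bond to each neighbour. C4 carries one hydrogen and links C6 to C5. C5 is a ketone carbon: it holds O8 by a double bond, and its third neighbour is a chlorophenyl ring with the chlorine para to the point of attachment. In the alkyne, C3 carries the methoxy group through the oxygen of that group, and C1 is the terminal carbon with one hydrogen.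

The drawn connections pair the atoms this way: O8 goes to C3, the carbon with the methoxy group, and C6 goes to C1, the terminal carbon. As O8-C3 forms, O8 stops being a carbonyl oxygen and becomes a ring oxygen joined to C3 and C5. O8-C5 drops to a single bond and C5-C4 rises to a double bond. C4-C6 drops to a single bond. C3-C1, a triple bond in the alkyne, is a double bond in the product. C6-C1 is the new bond that closes the ring, which runs O8, C3, C1, C6, C4, C5 and back to O8.

The product holds a six-membered ring of five carbons and one oxygen. In it, C3 keeps the methoxy group and C5 keeps the chlorophenyl ring, and both of these carbons stand next to O8. C6 carries O10 as a carbonyl oxygen, and its ring neighbours C4 and C1 each keep one hydrogen.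

A bond's progress is the share made of its change in Wiberg bond order from end to end of the path; the energies, electronic, in the gas phase, at B3LYP-D3(BJ)/def2-SVP, count from the complex of the two partners. 9.2 kcal/mol up to the saddle point, -67.6 kcal/mol from end to end of the path. The saddle point in numbers: O8-C3 2.66 Å (bond order 0.02) and C6-C1 2.11 Å (bond order 0.30). On the mean the two forming bonds have come 15% of their way at the saddle point; the 102 steps of its class computed alike show a median of 24%, eight of ten between 15% and 27%: this step lies at the lower edge of that span, within a point of its end. Cut in two at their median reaction energy, -58.8 kcal/mol, these steps part so: the more downhill half has its saddle points at a median of 21%, the other half at 26%: in this class the bonds have come less far at the saddle points of the more downhill steps; this step is of the more downhill half. Its class beside two others computed alike, in the order of their median reaction energies; each gives that median and the median of how far the bonds have come at the saddle points: this step's own class, 102 steps: -58.8 kcal/mol, 24%; 210 steps of the kind an electrocyclic ring opening of a cyclobutene: -9.5 kcal/mol, 45%; 383 steps of the kind an azide-tetrazole ring closure: +0.9 kcal/mol, 36%. In 0 of every 100 steps of this step's class the bond that stands in O8-C3's place is further along at the saddle point than the one in C6-C1's, in 81 the other way round; in 19 the two are level or no call can be made; in this step C6-C1 is the further along. On a next step of this step's class allow for 9 points to either side of the class's median: eight of ten or more of its steps lie within that; less far the more downhill that next step is. At the more reliable ωB97M-V/def2-TZVP the median reaction energy for the azide-tetrazole ring closure would be about -5 kcal/mol in place of +0.9 kcal/mol, so over half of the steps counted for it are downhill, not uphill.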